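`CN1[CH2:4][CH:5]=[CH:7][CH2:6]1>>Cn1[cH:4][cH:5][cH:7][cH:6]1.[H][H]`

`COC(=O)C[C:7]1=[CH:5][CH2:4]N(C)[CH2:6]1>>COC(=O)C[c:7]1[cH:5][cH:4]n(C)[cH:6]1.[H][H]`

The two reactions shown share their class: either one, taken from left to right as drawn, is a loss of dihydrogen from a five-membered ring (a 1,4-elimination across the ring).

One change separates the two structures: the group on C7, a hydrogen atom in the hydrogen member and a (methoxycarbonyl)methyl group in the (methoxycarbonyl)methyl member. Left-hand side, for both members: a single molecule, a five-membered ring made of the nitrogen, C4, C5, C7 and C6, with a methyl group on the nitrogen and a double bond between C5 and C7. C4 and C6 each carry two hydrogens, and the ones that leave are called H4 on C4 and H6 on C6. Right-hand side, for both members: two molecules, dihydrogen and the ring with one hydrogen left on each of C4 and C6. The new bond between separate atoms is H4-H6. Gone are H4-C4 and C6-H6. Inside the ring, C4-C5 and C7-C6 rise to double bonds, and C5-C7 drops to a single bond. The changed group sits on C7 on both sides, so it stands on an atom of two of these ring bonds, C5-C7 and C7-C6. C6, which loses H6, is the direct neighbour of C7. C4, which loses H4, lies two bonds from C7 by way of C5.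

Neither the kind of energy nor the medium changes: each number is an electronic reaction energy in the gas phase; a difference of 1.0 kcal/mol or less is too close to call; above that, the lower reaction energy is the more negative or less positive one; the same structures, those optimised at B3LYP-D3(BJ)/def2-SVP, are used at both levels; one definition serves both members: right-hand side less left-hand side, taken between the separate, relaxed molecules of the two sides.

At B3LYP-D3(BJ)/def2-SVP the reaction energy of the hydrogen member is 3.6 kcal/mol and that of the (methoxycarbonyl)methyl member 5.1 kcal/mol; the two differ by 1.5 kcal/mol, with the hydrogen member the lower.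

For the reaction energy at B3LYP-D3(BJ)/def2-TZVP the calculation returns 2.4 kcal/mol for the hydrogen member and 4.0 kcal/mol for the (methoxycarbonyl)methyl member; the difference comes to 1.6 kcal/mol, and the lower value belongs to the hydrogen member.

The difference, the (methoxycarbonyl)methyl member's reaction energy less the hydrogen member's, is what a formal exchange would cost or give: the (methoxycarbonyl)methyl member's reaction forwards together with the hydrogen member's backwards.

The hydrogen member's reaction energy shifts by -1.2 kcal/mol between B3LYP-D3(BJ)/def2-SVP and B3LYP-D3(BJ)/def2-TZVP; the (methoxycarbonyl)methyl member's shifts by -1.1 kcal/mol; that takes the difference from +1.5 kcal/mol to +1.6 kcal/mol: a change of 0.1 kcal/mol.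

From 178 reactions of this class 213 pairs were formed and counted: by size, reaction energies shift by 1.0 kcal/mol in the median and differences change by 0.1 kcal/mol; eight in ten differences change by no more than 0.2 kcal/mol; ranking is possible at B3LYP-D3(BJ)/def2-SVP for 88 pairs: at B3LYP-D3(BJ)/def2-TZVP the ranking comes out the same in 85, opposite in none, too close to call in 3; this pair was itself counted.

For one more pair from the class, no correction is applied: the difference at B3LYP-D3(BJ)/def2-SVP is taken over at B3LYP-D3(BJ)/def2-TZVP, and eight times out of ten that misses by 0.2 kcal/mol or less; the lower member stays the lower in 85 of 88 pairs that can be ranked; single reaction energies are shifted at least twice as much, 1.0 kcal/mol against 0.1 kcal/mol in the median; the counts compare one setting with the other and give no verdict on either level.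

For this pair the rule is off by 0.1 kcal/mol, a miss within the 0.2 kcal/mol that covers eight pairs in ten; the hydrogen member stays the lower member, at B3LYP-D3(BJ)/def2-SVP and at B3LYP-D3(BJ)/def2-TZVP.

How often such an estimate holds was counted on some computed cases of the class; for further cases it may hold less often.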